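`C/[CH:3]=[S+:2]/[O-:5].CO[C:6]#[CH:4]`

The ring in which the bonds change has five atoms: C3, S2 and O5 from one molecule, C6 and C4 from the other. The whole change is written as `C/[CH:3]=[S+:2]/[O-:5].CO[C:6]#[CH:4]>>CO[C:6]1=[CH:4][O:5][S:2][C@@H:3]1C`.

The three-atom unit comes from `C/[CH:3]=[S+:2]/[O-:5]`. C3 carries a methyl group and one hydrogen and is double-bonded to S2. S2 has a formal positive charge, and O5, bonded to it, has a formal negative charge. The other molecule is `CO[C:6]#[CH:4]`, a small terminal alkyne. C6 is the alkyne carbon that carries the methoxy group, and it is triple-bonded to C4, which carries one hydrogen.

Two new bonds form in this step. C3-C6 forms between the carbon end of the three-atom unit and the methoxy-bearing alkyne carbon, and O5-C4 forms between the oxygen end and the hydrogen-bearing alkyne carbon. C3-S2 drops to a single bond, and C6-C4 drops to a double bond.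

The product is `CO[C:6]1=[CH:4][O:5][S:2][C@@H:3]1C`, a five-membered ring of one sulfur, one oxygen and three carbons. Going round it, the order is C3, S2, O5, C4, C6 and back to C3. The methyl group stays on C3, which keeps its hydrogen and is now a ring carbon with four single bonds, drawn with a defined configuration. S2 and O5 carry no formal charge in the product. The methoxy group stays on C6 and the hydrogen stays on C4. These two carbons share the one double bond of the ring, so the methoxy group and the ring oxygen O5 sit at opposite ends of that double bond.

A card of this reaction's class is counted over 49 reactions that we have computed ourselves, each with a path that joins its two ends; each is, as drawn, a 1,3-dipolar cycloaddition of a sulfine (a thiocarbonyl oxide) to an alkyne; all of them are computed here along the path that bonds the substituted carbon of the alkyne to the carbon end of the dipole, and vary in the group trans to the oxygen on the thiocarbonyl S-oxide's hydrogen-bearing carbon and in the group on the triple bond. Energies are electronic energies at ωB97M-V/def2-TZVP//B3LYP-D3(BJ)/def2-SVP in the gas phase; a barrier counts from the separated molecules. Eight of ten barriers of the card lie between 14.8 kcal/mol and 23.4 kcal/mol; the median is 16.8 kcal/mol. As an estimate for a member left out, the median of the others has a mean absolute error of 2.6 kcal/mol; for 53% of the members it lies within two kcal/mol. The card's estimate for this reaction, made without it, comes to 16.8 kcal/mol. Calculated, the barrier is 21.1 kcal/mol. Among the card's barriers this one lies inside the span that holds eight of ten. The estimate came out 4.3 kcal/mol too low, a miss larger than the card's mean error of 2.6 kcal/mol. At the saddle point, for C3-C6 eight of ten of the card's reactions have 2.29 Å to 2.43 Å, the card estimates 2.35 Å, and the calculation gives 2.19 Å; for O5-C4 eight of ten of the card's reactions have 1.92 Å to 2.09 Å, the card estimates 2.02 Å, and the calculation gives 2.22 Å. As judged by how far its bonds have changed, the saddle point is early.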